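Two bonds have to be made in `FC(F)(F)[C:6]#[CH:1].C[S:8][OH:3]>>C[S@@:8]([C:6](C(F)(F)F)=[CH2:1])=[O:3]`, C1-H3 and C6-S8, and one has to be broken, O3-H3. Read the drawing from left to right: the alkyne `[CH:1]#[C:6]C(F)(F)F` meets `C[S:8][OH:3]`, S8 joins C6, H3 leaves O3 and lands on C1, and O3 stays on sulfur as the oxygen of a sulfoxide.

The second reaction is the same in every respect but one: the trifluoromethyl group on C6 gives way to a pentafluorophenyl group, in the alkyne `[CH:1]#[C:6]c1c(F)c(F)c(F)c(F)c1F`. The sulfur partner stays as it was. The group that changes sits directly on C6, an atom that gains a bond. C1, the other alkyne carbon, keeps its own hydrogen in both members and takes H3 as well.

For a chemist choosing between these two alkynes, several things are open. What does the swap do to the barrier? Does the new bond from sulfur to C6, the carbon carrying the group, stand at the same stage in both transition states? What happens to the transfer of H3? What charge sits on C6 and on S8? And where does each reaction end?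

The setting, unless another is named: electronic energy, ωB97M-V/def2-TZVP//B3LYP-D3(BJ)/def2-SVP, the gas phase; a barrier is measured from the separated molecules. In the calculation, going from the pentafluorophenyl member to the trifluoromethyl member lowers the barrier in electronic energy above the separated molecules at ωB97M-V/def2-TZVP//B3LYP-D3(BJ)/def2-SVP in the gas phase by 5.0 kcal/mol, from 12.6 kcal/mol to 7.6 kcal/mol.

Now to each transition state, bond by bond. By bond order is meant the Wiberg bond order in the IAO basis, by charge the IAO charge, at B3LYP-D3(BJ)/def2-SVP. The varied group stands on C6. The next bond to ask about is C6-S8. For that bond, C6-S8 has made 41% of its change in bond order at the transition state of the pentafluorophenyl member, and C6-S8 has made 46% of its change in bond order at the transition state of the trifluoromethyl member.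

Then come the two bonds that share H3, C1-H3 on the alkyne side and O3-H3 on the side of the sulfur partner. The share of its change in bond order that C1-H3 has made at the transition state of the trifluoromethyl member, 27%, is smaller than that at the transition state of the pentafluorophenyl member, 39%, and the share of its change in bond order that O3-H3 has made at the transition state of the pentafluorophenyl member, 40%, is larger than that at the transition state of the trifluoromethyl member, 28%. How do these sit beside C6-S8 in the trifluoromethyl member? At the transition state of the trifluoromethyl member, C1-H3 is less advanced than C6-S8, and at the transition state of the trifluoromethyl member, O3-H3 is less advanced than C6-S8. And the pair on H3, member by member? At the transition state of the trifluoromethyl member, O3-H3 and C1-H3 are about equally far along, and O3-H3 and C1-H3 are about equally far along at the transition state of the pentafluorophenyl member.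

Where on the path does each transition state stand? The transition state of the trifluoromethyl member is early, and the transition state of the pentafluorophenyl member is central.

Turning to the two atoms joined by the new bond, the charge on C6 at the transition state of the trifluoromethyl member, -0.12 e, is more negative than that at the transition state of the pentafluorophenyl member, -0.03 e, and the charge on S8 at the transition state of the trifluoromethyl member, 0.65 e, is more positive than that at the transition state of the pentafluorophenyl member, 0.62 e. The two members are about the same in the charge on C1 and the charge on O3, all at the transition state.

The products are `C=C([S@](C)=O)C(F)(F)F` and `C=C(c1c(F)c(F)c(F)c(F)c1F)[S@@](C)=O`. For where the two reactions end, the reaction energy in electronic energy between the separate, relaxed molecules of the two sides at ωB97M-V/def2-TZVP//B3LYP-D3(BJ)/def2-SVP in the gas phase for the trifluoromethyl member, -36.4 kcal/mol, is lower than that for the pentafluorophenyl member, -31.2 kcal/mol.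

Does the share of change in O3-H3 at the transition state go along with the barrier here?

In this pair the lower barrier in electronic energy above the separated molecules at ωB97M-V/def2-TZVP//B3LYP-D3(BJ)/def2-SVP in the gas phase goes with the smaller share of its change in bond order that O3-H3 has made at the transition state.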